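`FC(F)(F)[C:8](COC/[CH:4]=[CH:5]/[CH:7]=[CH2:6])=[CH2:1]`

I start with what sits on the reacting atoms. C8 carries the trifluoromethyl group and one methylene of the tether, and it is double-bonded to C1. C1 is a methylene end. C4 carries the other methylene of the tether and is double-bonded to C5. C5 is joined to C7, and C7 is double-bonded to C6, a second methylene end. The tether between C4 and C8 is a methylene, an oxygen and a methylene. I write the step down as drawn: `FC(F)(F)[C:8](COC/[CH:4]=[CH:5]/[CH:7]=[CH2:6])=[CH2:1]>>FC(F)(F)[C@:8]12COC[C@H:4]1[CH:5]=[CH:7][CH2:6][CH2:1]2`. Two bonds form: C6-C1 and C4-C8. The product has a five-membered ring with the oxygen in it, fused to a six-membered carbocycle. C7-C5 rises to a double bond. C6-C7, C5-C4 and C1-C8 each drop to a single bond. That much is settled.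

As drawn, from left to right, this step is an intramolecular Diels-Alder reaction.

Now, what would one expect from these structures? The forecaster reasoned that the trifluoromethyl group would activate the double bond between C1 and C8. The forecaster thought the diene would stay unactivated. The forecaster argued that the tether would hold the partners in place and spare most of the entropic cost. The short tether should also exact some price. A barrier somewhat below that of a comparable reaction between separate molecules was expected. The forecaster reasoned that the tether would keep C4-C8 short, so C4-C8 should lead. C6-C1 should lag behind. The forecaster expected one stage with no intermediate. The forecaster judged that the unequal bonds and the tether should place the transition state central.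

Now I follow the path. The level is B3LYP-D3(BJ)/def2-SVP in the gas phase, the energies are given in electronic energy and a barrier is counted from the minimum at the reactant end of the path, unless something else is named. By bond order is meant the Wiberg bond order in the IAO basis.

Where does the transition state lie? 45% of the stretch of the path in which the bonds change lies before the transition state. I look at C6-C1 and C4-C8 at that point. 45% into the stretch of the path in which the bonds change, the electronic energy at B3LYP-D3(BJ)/def2-SVP in the gas phase stands at 17.0 kcal/mol above the minimum at the reactant end of the path; C6-C1 is 2.18 Å long (bond order 0.40), C4-C8 is 2.34 Å long (0.28).

How high is the climb? The calculation gives a barrier of 21.8 kcal/mol at ωB97M-V/def2-TZVP//B3LYP-D3(BJ)/def2-SVP in the gas phase, in electronic energy, above the minimum at the reactant end of the path. For the path itself, the barrier is a barrier of 17.0 kcal/mol at B3LYP-D3(BJ)/def2-SVP in the gas phase, in electronic energy, above the minimum at the reactant end of the path. The blind forecast of 23.0 kcal/mol for the barrier in electronic energy above the minimum at the reactant end of the path at B3LYP-D3(BJ)/def2-SVP in the gas phase was 6.0 kcal/mol too high.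

Next, the place of the saddle point: the blind forecast that the transition state would be central does not hold: at the transition state the two forming bonds stand, on average, at 34% of their change in bond order; under 40% counts as early and over 60% as late, so it is early; the per cent of the stretch measures something else, the place on the way.

Do C6-C1 and C4-C8 change together or one after the other? The blind forecast that the path would run in one stage holds: along the path the bonds change in one stage. C6-C1 has made half of its change by 51% of the stretch of the path in which the bonds change. C4-C8 has made half of its change by 58% of that stretch. As for the sequence of the two, the blind forecast that C4-C8 would change before C6-C1 along the path is one that the numbers lean against: they put C6-C1 ahead, though not by enough on every measure for a firm call.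

Then I read C6-C1 and C4-C8 again. 100% into the stretch of the path in which the bonds change, the electronic energy at B3LYP-D3(BJ)/def2-SVP in the gas phase stands at 24.5 kcal/mol below the minimum at the reactant end of the path; C6-C1 is 1.58 Å long (bond order 0.98), C4-C8 is 1.74 Å long (0.89).

From the point at 100% of that stretch the energy has 17.7 kcal/mol yet to fall to the minimum at the product end of the path. The calculation gives the step a -42.2 kcal/mol reaction energy at B3LYP-D3(BJ)/def2-SVP in the gas phase, in electronic energy, between the minima at the two ends of the path.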